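Groups first, in `Clc1ccc([C:5]#[N+:4][S-:9])cc1.CCO[C:1]#[CH:7]>>CCO[c:1]1[c:5](-c2ccc(Cl)cc2)[n:4][s:9][cH:7]1`: C5 carries a chlorophenyl ring, with the chlorine para to C5, and C5 is triply bonded to N4, which bears the formal positive charge. S9, on the other side of N4, bears the formal negative charge and has no further substituent. On the alkyne, C1 carries the ethoxy group through its oxygen, and C7 carries a hydrogen. Two bonds form, C5-C1 and S9-C7. As drawn, C1, C5, N4, S9 and C7 make up a ring of five atoms in the product, with the ethoxy group and the chlorophenyl ring on neighbouring carbons.

The step drawn here, read from left to right, is a 1,3-dipolar cycloaddition of a nitrile sulfide to an alkyne.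

All the geometries come from one level: the saddle point and the minima on both sides were optimised at B3LYP-D3(BJ)/def2-SVP. Every other level below is a single point on those geometries. Open questions for these notes: how high is the barrier at the optimisation's own level, what does each single-point level give for this saddle point, and what becomes of the reaction energy at each?

Barriers are counted from the separated molecules; unless something else is named they are given in electronic energy, in the gas phase, at B3LYP-D3(BJ)/def2-SVP. For the saddle point, the calculation gives a barrier of 8.0 kcal/mol in electronic energy above the separated molecules at B3LYP-D3(BJ)/def2-SVP in the gas phase. The whole step comes out with a -85.4 kcal/mol reaction energy in electronic energy between the separate, relaxed molecules of the two sides at B3LYP-D3(BJ)/def2-SVP in the gas phase.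

What happens to those numbers when only the basis set is swapped? The single points yield a barrier of 7.8 kcal/mol in electronic energy above the separated molecules at B3LYP-D3(BJ)/6-31G(d)//B3LYP-D3(BJ)/def2-SVP in the gas phase. Set against B3LYP-D3(BJ)/def2-SVP, B3LYP-D3(BJ)/6-31G(d)//B3LYP-D3(BJ)/def2-SVP moves the barrier, counted from the separated molecules, by 0.2 kcal/mol, which counts as about the same, both in electronic energy in the gas phase. For the whole step they yield a -86.7 kcal/mol reaction energy in electronic energy between the separate, relaxed molecules of the two sides at B3LYP-D3(BJ)/6-31G(d)//B3LYP-D3(BJ)/def2-SVP in the gas phase.

Next, what does a different functional do on that basis set? Here the saddle point stands at a barrier of 11.9 kcal/mol in electronic energy above the separated molecules at M06-2X/6-31G(d)//B3LYP-D3(BJ)/def2-SVP in the gas phase. Set against B3LYP-D3(BJ)/def2-SVP, M06-2X/6-31G(d)//B3LYP-D3(BJ)/def2-SVP raises the barrier, counted from the separated molecules, by 3.9 kcal/mol, both in electronic energy in the gas phase. The step as a whole has a -88.5 kcal/mol reaction energy in electronic energy between the separate, relaxed molecules of the two sides at M06-2X/6-31G(d)//B3LYP-D3(BJ)/def2-SVP in the gas phase.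

And a third functional, back on the basis set of the optimisation? The single points come to a barrier of 7.7 kcal/mol in electronic energy above the separated molecules at PBE0-D3(BJ)/def2-SVP//B3LYP-D3(BJ)/def2-SVP in the gas phase. For the two ends of the step, they come to a -95.7 kcal/mol reaction energy in electronic energy between the separate, relaxed molecules of the two sides at PBE0-D3(BJ)/def2-SVP//B3LYP-D3(BJ)/def2-SVP in the gas phase. Set against B3LYP-D3(BJ)/def2-SVP, PBE0-D3(BJ)/def2-SVP//B3LYP-D3(BJ)/def2-SVP moves the barrier, counted from the separated molecules, by 0.3 kcal/mol, which counts as about the same, both in electronic energy in the gas phase.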